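`CC(=O)[N-:1][N+:3](C)=[CH2:5].C[C:7]#[C:6]C=O`

The first thought on seeing the structures would be that the aldehyde group should make C6 the electrophilic end of the triple bond, but that is mistaken: it makes the far carbon, C7, the electrophilic end. I hold on to that correction and read the drawing for myself.

The step drawn here, read from left to right, is a 1,3-dipolar cycloaddition of an azomethine imine to an alkyne.

Partner A is `[CH2:5]=[N+:3](C)[N-:1]C(C)=O`, which bears N1, N3 and C5, and partner B is `C[C:7]#[C:6]C=O`, which bears C6 and C7.

I go through the atoms one at a time. N1 carries the acetyl group and the formal negative charge. N3 carries a methyl group and the formal positive charge. C5 is the methylene end, double-bonded to N3. C6 holds the aldehyde group and C7 holds a methyl group. Two bonds form: C5-C7 and N1-C6. C5-N3 drops to a single bond. The triple bond C7-C6 is drawn as a double bond in the product. The product ring has five atoms.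

Now the forecast, step by step. The forecaster mistakenly reasoned that C7 would be the less electrophilic alkyne carbon, when C7, β to the aldehyde, is the more electrophilic one. On that mistaken premise, it thought the dominant early contact would be N1 with C6. It expected the carbon-carbon bond to lag, with N1-C6 the shorter distance at the transition state. The forecaster argued that the acetyl group would reduce the nucleophilicity of N1 and raise the barrier. It guessed a value for the barrier and a value for each forming bond. The forecaster pictured an early transition state, with a strongly exothermic reaction and forming bonds far from their final lengths.

I turn to the calculation, one item at a time. Geometry comes first, starting at the carbon end.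

The optimised saddle point has C5-C7 at 2.07 Å at the transition state. The forecast of 2.40 Å for C5-C7 came out 0.33 Å too long.

Now the nitrogen end, where the same structure has N1-C6 at 2.55 Å. The forecast of 2.15 Å for N1-C6 came out 0.40 Å too short.

For scale, I need the finished ring, with C5-C7 at 1.51 Å at the product end of the path and N1-C6 at 1.42 Å.

How far has each bond come? Bond orders are Wiberg bond orders in the IAO basis and charges are IAO charges, at B3LYP-D3(BJ)/def2-SVP. The saddle point carries a C5-C7 bond order of 0.39 at the transition state and an N1-C6 bond order of 0.16. The two drawn multiple bonds stand at a C5-N3 bond order of 1.37 and a C7-C6 bond order of 2.39. C5-C7 has made 38% of its change in bond order, and N1-C6 has made 14% of its change in bond order. On average the two forming bonds stand at 26% of their change in bond order. At the transition state, C5-C7 is further along than N1-C6. The path runs in one stage.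

On the look of the transition state: the blind forecast that the transition state would be early holds: the transition state is early.

Next I want the energies. Unless something else is named, an energy here is an electronic energy at ωB97M-V/def2-TZVP on geometries from B3LYP-D3(BJ)/def2-SVP in the gas phase, and a barrier is counted from the separated molecules.

I start with the orbitals. The gap from the HOMO of partner A to the LUMO of partner B at B3LYP-D3(BJ)/def2-SVP, 4.2 eV, is smaller than the gap from the HOMO of partner B to the LUMO of partner A at B3LYP-D3(BJ)/def2-SVP, 5.6 eV. The charge goes the same way: partner A has given up 0.12 e of charge at the transition state, and partner B has taken up 0.12 e of charge at the transition state.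

Then I price the shapes. Partner A needs 13.6 kcal/mol of electronic energy to distort partner A into its transition-state shape at B3LYP-D3(BJ)/def2-SVP in the gas phase. Partner B needs 9.8 kcal/mol of electronic energy to distort partner B into its transition-state shape at B3LYP-D3(BJ)/def2-SVP in the gas phase. Their contact brings an electronic interaction energy of -18.7 kcal/mol between the two distorted partners at the transition state at B3LYP-D3(BJ)/def2-SVP in the gas phase. The 13.6 kcal/mol of electronic energy to distort partner A, the 9.8 kcal/mol of electronic energy to distort partner B and the electronic interaction energy of -18.7 kcal/mol between them add up to the barrier of 4.7 kcal/mol in electronic energy above the separated molecules at B3LYP-D3(BJ)/def2-SVP in the gas phase.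

One barrier remains, and I came for it. The calculation arrives at a barrier of 11.8 kcal/mol in electronic energy above the separated molecules at ωB97M-V/def2-TZVP//B3LYP-D3(BJ)/def2-SVP in the gas phase. The blind forecast of 14.0 kcal/mol for the barrier in electronic energy above the separated molecules at ωB97M-V/def2-TZVP//B3LYP-D3(BJ)/def2-SVP in the gas phase came out 2.2 kcal/mol too high.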